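`CC(C)(C)[c:8]1[n:7][n:6](C)[c:3](=O)[o:2]1`

A tert-butyl group on C8 and a methyl group on N6 are the two substituents on the five-membered ring in `CC(C)(C)[c:8]1[n:7][n:6](C)[c:3](=O)[o:2]1>>CC(C)(C)[C:8]#[N+:7][N-:6]C.O=[C:3]=[O:2]`. The step drawn here, read from left to right, is a loss of carbon dioxide from a 1,3,4-oxadiazol-2(3H)-one to a nitrile imine. The ring of the reactant, `C[n:6]1[n:7][c:8](C(C)(C)C)[o:2][c:3]1=O`, runs through C8, N7, N6, C3 and O2. C8 is joined to N7 by the double bond of the ring as drawn and to O2 by a single bond; its third neighbour is the quaternary carbon of the tert-butyl group. N7 carries no substituent and links C8 to N6. N6 holds the methyl group, and its remaining single bond goes to C3. C3 is the carbonyl carbon: besides N6 it has the unlabelled carbonyl oxygen and the ring atom O2. O2 bridges C3 and C8, so the carbonyl group stands between a nitrogen and an oxygen of the ring.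

Two bonds break, C8-O2 and N6-C3. The ring opens and divides into two fragments, one with C3, O2 and the carbonyl oxygen, the other with C8, N7 and N6. C3-O2 rises to a double bond, and C3 in `O=C=O` now bears two double bonds to oxygen. The other fragment, `C[N-:6][N+:7]#[C:8]C(C)(C)C`, is an open chain: C8-N7 is a triple bond, C8 bears the tert-butyl group, N7 bears a formal positive charge, and N6 bears the methyl group and a formal negative charge. N7-N6 is drawn as a single bond on both sides of the arrow.

Geometries from B3LYP-D3(BJ)/def2-SVP; on them electronic energies in the gas phase, barriers from the reactant at its lowest located minimum. At M06-2X/def2-TZVP this step's barrier is 56.9 kcal/mol, at ωB97M-V/def2-TZVP 58.6 kcal/mol: a move by +1.7 kcal/mol. Among the 35 steps of its class computed alike the median move is +0.7 kcal/mol; between +0.5 kcal/mol and +1.4 kcal/mol lie eight of ten: this step lies over the upper end of that span. In eight of ten or more of these steps the class's median, added to the barrier at M06-2X/def2-TZVP, gave the barrier at ωB97M-V/def2-TZVP to within 0.7 kcal/mol: on a next step of the class computed alike allow for that much. Held against this step: the sum, 57.6 kcal/mol, lies 1.0 kcal/mol from the barrier at ωB97M-V/def2-TZVP, 58.6 kcal/mol: outside the allowance.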